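`[CH2:5]=[N+:4]=[N-:9].C[C:6](C=O)=[CH2:8]`

How do I read this step, and how far apart do its two reaction energies lie?

Start with the ring of five atoms in which the bonds change: C5, N4, N9, C8 and C6, in the reaction `[CH2:5]=[N+:4]=[N-:9].C[C:6](C=O)=[CH2:8]>>C[C@@:6]1(C=O)[CH2:5][N:4]=[N:9][CH2:8]1`.

The step drawn here, read from left to right, is a 1,3-dipolar cycloaddition of a diazo compound to an alkene.

On the left side stand two molecules. The first, `[CH2:5]=[N+:4]=[N-:9]`, is diazomethane: C5 is its methylene carbon, N4 carries the positive formal charge and N9 the negative one. The second, `[CH2:8]=[C:6](C)C=O`, is methacrolein, whose alkene joins C6 to the methylene carbon C8. C6 carries a methyl group and an aldehyde group. On the right side stands one molecule, `CC1(C=O)CN=NC1`, a neutral cyclic azo compound.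

Two bonds are new on the product side: C5-C6 forms between the diazo carbon and the substituted alkene carbon, and N9-C8 forms between the terminal nitrogen and the methylene end of the alkene. What is gone is one bond of each of two double bonds: C5-N4 drops to a single bond, and C6-C8 drops to a single bond. The formal charges on N4 and N9 are gone as well.

Throughout this class two molecules become one; the level is B3LYP-D3(BJ)/def2-SVP in the gas phase, for geometries and harmonic frequencies too; a reaction energy here is the product side's energy less the reactant side's, taken between the separate, relaxed molecules of the two sides; each species counts as an ideal gas at 1 atm, 298.15 K.

This step's reaction energy is -28.8 kcal/mol in electronic energy and -11.1 kcal/mol in free energy: a correction of +17.7 kcal/mol.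

By itself the entropy term is +14.0 kcal/mol: of two molecules' translation and rotation only one molecule's is left in the product; zero-point energy and thermal enthalpy make up the other +3.7 kcal/mol of the correction.

Leaving the class aside and counting all 22,021 computed steps in which two molecules become one, none larger than 28 non-hydrogen atoms, the correction has a median of +18.1 kcal/mol, and four in five lie between +16.1 kcal/mol and +19.7 kcal/mol; a step of an unknown class can go by this: add 18.1 kcal/mol to its electronic reaction energy, give or take 2.0 kcal/mol. That count is mostly of cycloadditions, though, and a whole class of any kind can lie outside its margin, often at about 15 kcal/mol.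

The 719 steps counted for this class have their median correction at +18.4 kcal/mol, and four in five of the corrections lie between +17.2 kcal/mol and +19.5 kcal/mol; this step lies inside that range.

For a further step of the class: add 18.4 kcal/mol to its electronic reaction energy to obtain the one in free energy; margin 1.2 kcal/mol (how far that range reaches from its median); what the margin covers is the correction's spread, not the error of a reaction energy.

The coarser rule, worked on this step, gives -10.7 kcal/mol where the calculation has -11.1 kcal/mol: 0.4 kcal/mol apart, inside the coarser rule's margin of 2.0 kcal/mol.

The class's rule yields -28.8 kcal/mol plus 18.4 kcal/mol, that is -10.4 kcal/mol, and leaves 0.7 kcal/mol to the computed -11.1 kcal/mol: inside the class's margin of 1.2 kcal/mol; the nearer estimate is the coarser one.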